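`C[C:3]1=[C:8](C2CCCC2)[CH2:9][C:2](=[O:6])[CH2:1]1>>C[C:3]([C:8](C1CCCC1)=[CH2:9])=[CH2:1].[C-:2]#[O+:6]`

`C[C:3]1=[C:8](C)[CH2:9][C:2](=[O:6])[CH2:1]1>>C[C:3]([C:8](C)=[CH2:9])=[CH2:1].[C-:2]#[O+:6]`

The two reactions shown share their class: either one, taken from left to right as drawn, is a cheletropic loss of carbon monoxide from a cyclic ketone to a diene.

C8 carries a cyclopentyl group in the cyclopentyl member and a methyl group in the methyl member, and that is the single change between the two reactions. On the left-hand side of each reaction stands one molecule, a five-membered cyclic ketone. On the right-hand side stand two molecules, a diene and carbon monoxide. In the ketone, the carbonyl carbon C2 bears O6 and is flanked by the methylene carbons C1 and C9. Two bonds break, C9-C2 and C1-C2, and the ring is gone on the right-hand side. C2-O6 rises to the triple bond of carbon monoxide. C3-C1 and C9-C8 each rise to a double bond, and C8-C3, the ring double bond of the ketone, drops to a single bond. The changed group stands on a ring carbon on the left-hand side and on an inner carbon of the diene on the right-hand side. In both places it sits on an atom whose bonds change, C9-C8 and C8-C3, and next to C9, one end of a bond that breaks.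

What is compared throughout is the electronic reaction energy at B3LYP-D3(BJ)/def2-SVP; right-hand side less left-hand side, taken between the separate, relaxed molecules of the two sides: that is either member's reaction energy; reaction energies are ranked with their signs, the more negative being the lower, and not ranked at 1.0 kcal/mol or less apart; the structures of reactants and products were optimised once, in the gas phase, and both media use them.

The reaction energies in the gas phase are 32.9 kcal/mol (the cyclopentyl member) and 31.6 kcal/mol (the methyl member); the methyl member's reaction energy is the lower of the two, by 1.3 kcal/mol.

In a conductor-like polarizable continuum model of acetonitrile the reaction energy of the cyclopentyl member is 35.3 kcal/mol and that of the methyl member 34.0 kcal/mol; the methyl member's reaction energy is the lower of the two, by 1.3 kcal/mol.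

Subtracting the cyclopentyl member's reaction energy from the methyl member's gives the energy of a formal exchange: the methyl member's reaction forwards, the cyclopentyl member's backwards.

The step from the gas phase to the conductor-like model of acetonitrile changes the reaction energy of the cyclopentyl member by +2.4 kcal/mol and that of the methyl member by +2.4 kcal/mol; the difference is -1.3 kcal/mol both times: unchanged to the tenth.

Within the class (320 counted pairs from 264 reactions), signs aside, the median is 2.3 kcal/mol for a reaction energy's shift and 0.4 kcal/mol for a difference's change, and 0.9 kcal/mol bounds the change in eight pairs out of ten; 192 pairs can be ranked in the gas phase, and in the conductor-like model of acetonitrile the ranking is unchanged in 175, reversed in none and lost, as too close, in 17; this pair was itself counted.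

For a pair of the class that was not counted, take the difference in the conductor-like model of acetonitrile to be its value in the gas phase: within 0.9 kcal/mol of that value eight times out of ten; of the 192 ranked pairs the ranking survives in 175; the 0.4 kcal/mol of a difference compares with 2.3 kcal/mol for a reaction energy on its own: at least double; the counts compare one setting with the other and give no verdict on the continuum model.

The rule holds exactly here: the difference is the same to the tenth at both settings; the methyl member stays the lower member, in the gas phase and in the conductor-like model of acetonitrile.

How often such an estimate holds was counted on some computed cases of the class; for further cases it may hold less often.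

On the same geometries the more reliable ωB97M-V/def2-TZVP gives gas-phase reaction energies of +27.4 kcal/mol for the cyclopentyl member and +26.0 kcal/mol for the methyl member.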